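Which groups sit on or next to the reacting atoms of `CC[C@@H]1[C@@H](C(=O)OC)[C@:2]2(C)[N:6]=[N:4][C@H:8]1[N:7]=[N:3]2>>CC[C@@H]1[C@@H](C(=O)OC)[C:2](C)=[N:6][N:4]=[CH:8]1.[N:7]#[N:3]`? C2 carries a methyl group and C8 a hydrogen. The ring carbon next to C2 bears the methyl ester group, and the ring carbon next to C8 bears the ethyl group.

The step drawn here, read from left to right, is a retro-Diels-Alder loss of dinitrogen from the bridged adduct of an azine and an alkene or allene.

What stands on each side? The reactant side holds one bicyclic molecule, `CC[C@H]1[C@H:8]2[N:4]=[N:6][C@:2](C)([N:3]=[N:7]2)[C@@H]1C(=O)OC`. Its bridgeheads are C2 and C8, and three bridges of two atoms each join them: N6 and N4, doubly bonded to each other; N3 and N7, also doubly bonded to each other; and the two carbons with the ester and the ethyl group. The product side holds two molecules: `CC[C@H]1C=NN=C(C)[C@@H]1C(=O)OC`, a six-membered ring of four carbons and two nitrogens, and dinitrogen, `N#N`.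

Which bonds are gone, and which are new? C2-N3 and N7-C8 break, and N3 and N7 stand apart from the ring as dinitrogen. No pair of atoms that is unbonded on the reactant side is joined on the product side.

What becomes of the bonds that remain between the reacting atoms? C2-N6 rises to a double bond, and C8-N4 rises to a double bond. N4-N6 drops to a single bond. N3-N7, a double bond in the reactant, is the triple bond of dinitrogen.

What changes at C2 and C8 themselves? Both are stereocentres as drawn in the reactant; on the product side each is a ring carbon doubly bonded to nitrogen, and neither is a stereocentre.

The class is one in which one molecule becomes two; the level is B3LYP-D3(BJ)/def2-SVP in the gas phase, for geometries and harmonic frequencies too; each reaction energy is the difference between the separate, relaxed molecules of the two sides: what the product side has, less what the reactant side has. The correction of this step is -4.0 kcal/mol: its reaction energy is -32.2 kcal/mol in electronic energy and -36.2 kcal/mol with zero-point energy.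

Zero-point energy is what vibrations hold even at absolute zero; two molecules made from one have fewer vibrations together than the one had. Leaving the class aside and counting all 8,144 computed steps in which one molecule becomes two, none larger than 24 non-hydrogen atoms, around a median of -3.8 kcal/mol, four in five of the corrections lie from -5.0 kcal/mol to -2.4 kcal/mol; for a step whose class is not counted, that gives: electronic reaction energy less 3.8 kcal/mol, margin 1.4 kcal/mol.

Set apart as this class, 538 counted steps show a median correction of -4.1 kcal/mol, with -4.4 kcal/mol to -3.8 kcal/mol for four in five; the step told here stands inside that range. The finer rule puts the reaction energy with zero-point energy of a further step of the class at its electronic reaction energy less 4.1 kcal/mol, margin 0.3 kcal/mol, as far as that range reaches from the median; both margins are on the correction between the two kinds of energy, neither on the level's own error.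

For this step the coarser estimate is -36.0 kcal/mol, the computed value -36.2 kcal/mol: 0.2 kcal/mol away, inside the coarser rule's margin of 1.4 kcal/mol. The class's rule, worked likewise: -32.2 kcal/mol less 4.1 kcal/mol gives -36.3 kcal/mol, 0.1 kcal/mol from the computed -36.2 kcal/mol, inside the class's margin of 0.3 kcal/mol; the nearer estimate is the class's.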